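I start with what is drawn. The reactant is `Cn1cn[c:4]([CH3:8])[cH:6]1`, a five-membered ring with two nitrogens. C4 carries the methyl carbon C8. Its ring neighbour C6 carries one hydrogen. On the other side of C4 sits a ring nitrogen with no substituent. On the other side of C6 sits the nitrogen that bears its own methyl group.

Now the product, `CN1C=[N+]=[C-:4][C@H:6]1[CH3:8]`. C8 stands on C6. C6 now holds four single bonds and is a stereocentre. C4 has only its two ring neighbours left and is drawn with a negative charge, next to a nitrogen drawn positive.

So I commit to the bookkeeping. C8-C6 forms. C4-C8 breaks. The three reacting atoms C4, C6 and C8 make a ring of three atoms at the transition state. The methyl group hops from one ring carbon to the next one.

What would one expect from the structures alone? The forecaster pictured C8 bridging both ring carbons on the way across. It reasoned that the loss of one bond and the gain of the other would therefore fall in the same region of the path. The forecaster expected a single transition state with no hidden second event, so it expected one stage. The forecaster judged the product to be much above the reactant, because the ring would give up its special stability and C4 would be left divalent. It concluded that the transition state should lie close to the product. It also argued that a methyl carbon should bridge two centres poorly, and it expected this to push the barrier up further.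

Now I walk the path. I need conventions before any number. On energies: energies are given in electronic energy at B3LYP-D3(BJ)/def2-SVP in the gas phase, unless something else is named, and a barrier is counted from the minimum at the reactant end of the path. On the bonding measures: the charges are IAO charges and the bond orders are of Wiberg's kind, in the IAO basis.

I look at the start of the stretch, at where C8 stands between its two partners. The calculation gives that at 2% of the stretch of the path in which the bonds change the electronic energy at B3LYP-D3(BJ)/def2-SVP in the gas phase is 61.6 kcal/mol above the minimum at the reactant end of the path, with C8-C6 at 2.19 Å (bond order 0.05), C4-C8 at 1.58 Å (0.97).

Next question: where is the top? According to the calculation, the transition state lies at 51% of the stretch of the path in which the bonds change. How do the two bonds compare there? The calculation finds that at the transition state, C8-C6 and C4-C8 are about equally far along.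

How high is that top? The calculation gives a barrier of 98.0 kcal/mol in electronic energy above the minimum at the reactant end of the path at B3LYP-D3(BJ)/def2-SVP in the gas phase. The second level, on the same geometry, gives a barrier of 92.5 kcal/mol in electronic energy above the minimum at the reactant end of the path at ωB97M-V/def2-TZVP//B3LYP-D3(BJ)/def2-SVP in the gas phase.

I go past the top and look again at C8 and its two partners. The calculation gives that at 75% of the stretch of the path in which the bonds change the electronic energy at B3LYP-D3(BJ)/def2-SVP in the gas phase is 89.6 kcal/mol above the minimum at the reactant end of the path, with C8-C6 at 1.63 Å (bond order 0.86), C4-C8 at 2.09 Å (0.17).

Now I settle the forecast, item by item. On the height: the blind forecast of 75.0 kcal/mol for the barrier in electronic energy above the minimum at the reactant end of the path at B3LYP-D3(BJ)/def2-SVP in the gas phase came out 23.0 kcal/mol too low. On the place of the top: the blind forecast that the transition state would be late does not hold: judged by how far the bond changes have come, the transition state is central. On the shape of the path: the forecast that the path would run in one stage holds: along the path the bonds change in one stage. On the sequence: the forecast that the two bonds would change together along the path is left without a verdict here.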